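`N[C:2](=O)[CH2:4][CH:1](N)[OH:9]`

Two bonds have to go and one has to be made. C4-C2 breaks, C1-O9 breaks, and C2-O9 forms. The starting material is `N[C:2](=O)[CH2:4][CH:1](N)[OH:9]`. It is a primary amide whose carbonyl carbon C2 is joined to the methylene carbon C4. C4 in turn is joined to C1, and C1 carries an amino group and the hydroxyl oxygen O9. The products are the enamine `N[CH:1]=[CH2:4]` and the carbamic acid `N[C:2](=O)[OH:9]`. In the drawn structures C1-C4 rises to a double bond, and the hydroxyl group ends up on the amide carbon with its hydrogen still attached.

Counting round the reacting atoms gives C1, C4, C2 and O9, so the change goes through a ring of four atoms. The whole hydroxyl group is handed across from one carbon to the other while the carbon chain is cut between them.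

That leaves several things open for a chemist who only has the drawing. Does the chain let go of the amide carbon while the oxygen is crossing, or at another point of the path? Where along the path does the top of the hill lie? How high is it?

Two conventions are needed for what comes next. On energies, barriers are counted from the minimum at the reactant end of the path; unless something else is named they are given in electronic energy, in the gas phase, at B3LYP-D3(BJ)/def2-SVP. On bonding, the bond orders are of Wiberg's kind, in the IAO basis.

Start near the reactant end and look at the oxygen, which sits between its old carbon and its new one. The calculation gives that at 26% of the stretch of the path in which the bonds change the electronic energy at B3LYP-D3(BJ)/def2-SVP in the gas phase is 45.1 kcal/mol above the minimum at the reactant end of the path, with C2-O9 at 1.95 Å (bond order 0.22), C4-C2 at 1.56 Å (0.91), C1-O9 at 1.77 Å (0.66).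

The next thing to ask is where the summit stands. According to the calculation, the transition state comes at 55% of the stretch of the path in which the bonds change. Its height comes out as a barrier of 63.7 kcal/mol in electronic energy above the minimum at the reactant end of the path at B3LYP-D3(BJ)/def2-SVP in the gas phase. A second treatment of the energy on the same geometry gives a barrier of 62.7 kcal/mol in electronic energy above the minimum at the reactant end of the path at ωB97M-V/def2-TZVP//B3LYP-D3(BJ)/def2-SVP in the gas phase.

Now to the question of sequence. The carbon chain is the part to watch here, set against the oxygen's arrival at the amide carbon. The calculation finds that along the path C2-O9 changes before C4-C2. Set against the oxygen's departure from its old carbon, along the path C4-C2 lags behind C1-O9. As for whether anything interrupts the journey, the path runs in one stage.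

What remains is the product end. There the thing to look at is how the two fragments stand to each other, the enamine on one side and the carbamic acid on the other, and what energy the pair has at that point. The three distances of the four-membered ring tell which atoms still belong to which fragment. The calculation gives that at 99% of the stretch of the path in which the bonds change the electronic energy at B3LYP-D3(BJ)/def2-SVP in the gas phase is 35.2 kcal/mol above the minimum at the reactant end of the path, with C2-O9 at 1.40 Å (bond order 0.93), C4-C2 at 2.34 Å (0.08), C1-O9 at 2.53 Å (0.01).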